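`FC(F)(F)O[C@H:6]1[CH2:9][C:1](c2ccccc2)=[N:2]1>>FC(F)(F)O/[CH:6]=[N:2]/[C:1](c1ccccc1)=[CH2:9]`

`c1ccc([C:1]2=[N:2][C@@H:6](c3cccnc3)[CH2:9]2)cc1>>c1ccc([C:1](/[N:2]=[CH:6]/c2cccnc2)=[CH2:9])cc1`

Taken from left to right as drawn, the one reaction is a four-electron ring opening of a 1-azetine and so is the other.

The trifluoromethoxy member and the 3-pyridyl member share the same four-membered ring on the left-hand side, with C1, N2, C6 and C9 in sequence around it. In both, C1 carries a phenyl group and is double-bonded to N2, and C9 is a methylene unit joining C1 to C6. The right-hand side of each reaction is an open chain running from C9 through C1 and N2 to C6. For both reactions the bond changes are the same: C9-C6 breaks, C9-C1 rises to a double bond, N2-C6 rises to a double bond, and C1-N2 drops to a single bond. C9 ends as a terminal methylene carbon.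

The one group that is changed stands on C6, an atom whose bonds change. In the trifluoromethoxy member it is a trifluoromethoxy group, joined to C6 through its oxygen atom. In the 3-pyridyl member it is a 3-pyridyl group, joined to C6 through a ring carbon, with the ring nitrogen two bonds from that carbon. On the left-hand side this group sits on a ring carbon, a stereocentre as drawn, bonded to N2 and C9. On the right-hand side it sits on the same atom, now the carbon end of the N2-C6 double bond, and C1 lies two bonds from C6 through N2.

Neither the kind of energy nor the medium changes: each number is an electronic reaction energy in the gas phase; one definition serves both members: right-hand side less left-hand side, taken between the reactant and the product, each at its lowest located minimum; two reaction energies within 1.0 kcal/mol of each other are too close to call; otherwise the more negative one is named as the lower; the same structures, those optimised at B3LYP-D3(BJ)/def2-SVP, are used at both levels.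

Taken at B3LYP/def2-SVP, the reaction energy is -5.7 kcal/mol in the trifluoromethoxy member's case and -7.6 kcal/mol in the 3-pyridyl member's; the two differ by 1.9 kcal/mol, with the 3-pyridyl member the lower.

At B3LYP-D3(BJ)/def2-SVP, -6.8 kcal/mol is computed as the reaction energy of the trifluoromethoxy member, -7.7 kcal/mol as that of the 3-pyridyl member, 0.9 kcal/mol from each other: no lower member is named.

The difference, the 3-pyridyl member's reaction energy less the trifluoromethoxy member's, is itself a reaction energy: that of a formal exchange, the 3-pyridyl member's reaction run forwards and the trifluoromethoxy member's run backwards.

Putting B3LYP-D3(BJ)/def2-SVP in place of B3LYP/def2-SVP shifts the trifluoromethoxy member's reaction energy by -1.1 kcal/mol and the 3-pyridyl member's by -0.1 kcal/mol; the difference between the two changes by 1.0 kcal/mol, from -1.9 kcal/mol to -0.9 kcal/mol.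

Within the class (399 counted pairs from 336 reactions), this change of level shifts a reaction energy by 1.0 kcal/mol and the difference within a pair by 0.3 kcal/mol, median sizes; in eight pairs out of ten the difference changes by at most 0.7 kcal/mol; ranking is possible at B3LYP/def2-SVP for 312 pairs: at B3LYP-D3(BJ)/def2-SVP the ranking comes out the same in 297, opposite in 1, too close to call in 14; this pair was itself counted.

Given a further pair from this class, the difference at B3LYP-D3(BJ)/def2-SVP can be put equal to the one at B3LYP/def2-SVP, a rule that is off by 0.7 kcal/mol or less eight times out of ten; the lower member stays the lower in 297 of 312 pairs that can be ranked; for a single reaction energy the median shift is 1.0 kcal/mol, two times the difference's 0.3 kcal/mol or more; agreement between the two settings is counted; the accuracy of either level is a separate matter.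

This pair: a change of 1.0 kcal/mol in the difference, outside the 0.7 kcal/mol that covers eight pairs in ten; the ranking that can be given at B3LYP/def2-SVP, with the 3-pyridyl member lower, is too close to call at B3LYP-D3(BJ)/def2-SVP.

How often such an estimate holds was counted on some computed cases of the class; for further cases it may hold less often.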